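Take a look at the step on the board: `CC(=O)[C:9]#[N+:4][O-:3].c1csc([C:5]#[CH:6])c1>>CC(=O)[c:9]1[n:4][o:3][c:5](-c2cccs2)[cH:6]1`. The step drawn here, read from left to right, is a 1,3-dipolar cycloaddition of a nitrile oxide to an alkyne. Which bonds have to be made? Two of them: C9-C6 and O3-C5. And which have to be broken? The drawing marks none as gone. What are the molecules, then? On the left you have two. The first is the nitrile oxide: C9 is triple-bonded to N4, N4 bears a positive formal charge, and N4 is single-bonded to O3, which bears a negative formal charge. An acetyl group sits on C9. The second is an alkyne: C5 and C6 share the triple bond, C6 carries a hydrogen, and C5 carries a thiophene ring, attached through a ring carbon next to sulfur. On the right you have one molecule, an isoxazole, with a ring of five atoms in the order C9, N4, O3, C5, C6. Which end of the alkyne meets which end of the nitrile oxide? The hydrogen-bearing C6 is bonded to the acetyl-bearing C9, and the thiophene-bearing C5 is bonded to O3. What has become of the triple bonds? C9-N4 and C6-C5 are now bonds of the ring. N4 and O3 carry no formal charge in the product. By reaction energy is meant the difference between the separate, relaxed molecules of the two sides; electronic energies in the gas phase are used throughout; one set of geometries, optimised at B3LYP-D3(BJ)/def2-SVP, serves both levels. This step's reaction energy is -79.2 kcal/mol at B3LYP/def2-SVP and -85.0 kcal/mol at B3LYP-D3(BJ)/def2-SVP; that is a shift of -5.8 kcal/mol. Within the class, over 231 counted steps, the median shift is -7.0 kcal/mol, with eight of ten between -8.5 kcal/mol and -5.4 kcal/mol; this step is among those counted and lies inside that span. For a further step in this class, the estimate of the reaction energy at B3LYP-D3(BJ)/def2-SVP is the value at B3LYP/def2-SVP less 7.0 kcal/mol, give or take 1.6 kcal/mol, as far as that span reaches from the median; that margin is on the change of level alone. This step by the rule: -79.2 kcal/mol less 7.0 kcal/mol comes to -86.2 kcal/mol; the calculation at B3LYP-D3(BJ)/def2-SVP has -85.0 kcal/mol; 1.2 kcal/mol apart, inside the margin.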